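`C/[N+:4]([O-:2])=[CH:1]/c1ccccc1Cl.COC[C:6]#[CH:5]`

Start with the ring of five atoms in which the bonds change: C1, N4 and O2 in one molecule, C5 and C6 in the other. Keep the reaction as drawn in front of you: `C/[N+:4]([O-:2])=[CH:1]/c1ccccc1Cl.COC[C:6]#[CH:5]>>COC[C:6]1=[CH:5][O:2][N:4](C)[C@H:1]1c1ccccc1Cl`.

Read the left side with me. In one molecule C1 carries a hydrogen and a benzene ring with a chlorine on the carbon next to the point of attachment, and C1 is double-bonded to N4. N4 holds a methyl group and the plus sign of the drawing, and O2, bound to N4, holds the minus sign. So C1, N4 and O2 form an open chain of three atoms. In the other molecule C5 is the terminal carbon of a triple bond and carries a hydrogen, while C6 carries the methoxymethyl group.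

Now read the right side. You see a closed ring running from C1 to N4, O2, C5, C6 and back to C1. Two bonds form, C1-C6 and O2-C5. C1-N4 drops to a single bond, and C6-C5 is drawn double in the ring. N4-O2 is drawn single on both sides. C5 keeps its hydrogen, the methoxymethyl group stays on C6, and C1, still holding the chlorinated ring, is now a stereocentre.

The step drawn here, read from left to right, is a 1,3-dipolar cycloaddition of a nitrone to an alkyne.

The drawing leaves open where the transition state lies, how high it stands, and how the two new bonds share the work. Two conventions hold for all that comes now. Unless something else is named, an energy here is an electronic energy at B3LYP-D3(BJ)/def2-SVP in the gas phase and a barrier is counted from the complex of the two partners. Charges are IAO charges and bond orders are Wiberg bond orders in the IAO basis.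

Take the two pairs of atoms that end up bonded, C1 with C6 and O2 with C5, and look at them on the climb. 24% into the stretch of the path in which the bonds change, the electronic energy at B3LYP-D3(BJ)/def2-SVP in the gas phase stands at 15.1 kcal/mol above the complex of the two partners; C1-C6 is 2.47 Å long (bond order 0.13), O2-C5 is 2.22 Å long (0.17).

Where does the transition state lie? The transition state lies at 43% of the stretch of the path in which the bonds change. The climb to it comes out as a barrier of 18.7 kcal/mol in electronic energy above the complex of the two partners at B3LYP-D3(BJ)/def2-SVP in the gas phase. Beside it stands a barrier of 21.0 kcal/mol in electronic energy above the complex of the two partners at ωB97M-V/def2-TZVP//B3LYP-D3(BJ)/def2-SVP in the gas phase.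

Is that transition state early or late? Early or late is judged here by the bond orders: on average the two forming bonds have come 33% of their way at the transition state (early under 40%, late over 60%), which makes it early; the place on the way, in per cent of the stretch, is a second measure.

Do C1-C6 and O2-C5 change together, or one after the other? Along the path O2-C5 and C1-C6 change together.

Where does each of them reach the midpoint of its change? C1-C6 is half changed at 56% of the stretch of the path in which the bonds change. O2-C5 is half changed at 55% of that stretch. Along the path the bonds change in one stage.

Now cross the saddle and stay with C1-C6 and O2-C5. 96% into the stretch of the path in which the bonds change, the electronic energy at B3LYP-D3(BJ)/def2-SVP in the gas phase stands at 22.5 kcal/mol below the complex of the two partners; C1-C6 is 1.63 Å long (bond order 0.91), O2-C5 is 1.44 Å long (0.99).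

At 96% of that stretch the path is not yet at its end: the energy there lies 13.8 kcal/mol above the minimum at the product end of the path. The calculation gives a reaction energy of -36.3 kcal/mol in electronic energy between the minima at the two ends of the path at B3LYP-D3(BJ)/def2-SVP in the gas phase.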